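Let us begin with what the forecaster could see, and what not. It had the two drawn reactants, `C[OH:5]` and `[H]/N=[CH:3]\[C:6](=C)C`, and the two drawn products, `[H]/N=[CH:3]\[O:5]C` and `C=[CH:6]C`. It had been told which bonds change. It had no energy, no distance and no bond order from any calculation.

We put the same drawing on the board. In the reactants O5 carries H5, and C3 is bonded to C6. In the products O5 sits on C3, and the former H5 sits on C6. So H5-C6 forms and O5-C3 forms, while O5-H5 breaks and C6-C3 breaks. The four reacting atoms make a ring of four atoms at the transition state. Nitrogen keeps its double bond to C3 in both drawings, and C6 keeps its double bond to the methylene carbon.

Now the forecaster's reasoning, briefly. The forecaster reasoned that a ring this small would be an awkward frame for four changes, and that the hydrogen would have to move at a badly bent angle. It thought that giving up an unactivated carbon-carbon single bond along with an oxygen-hydrogen bond would be costly. The forecaster judged that the two new bonds should roughly repay the two lost ones. A tall barrier was what it expected on those grounds. The forecaster argued that the polarised carbon-nitrogen double bond would make C3 receptive to the oxygen lone pair. The new carbon-oxygen bond was nevertheless expected to be still rather long at the saddle point. The oxygen-hydrogen bond was expected to be stretched but not gone. The forecaster concluded that a balance so even between the two sides should place the transition state centrally.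

Bond orders (Wiberg, IAO basis) and IAO charges are ours, at B3LYP-D3(BJ)/def2-SVP on the geometries of the RGD1 data set. The saddle point and the energies are that set's own: electronic energies at B3LYP-D3/TZVP in the gas phase, each side as the set optimised it, each molecule on its own. The set assigned the saddle point to this reaction with a trained classifier, and it reports no path followed from it at a DFT level.

We take the geometry of the ring as our opening question. For the oxygen and the imine carbon, the optimised saddle point has an O5-C3 distance of 1.85 Å at the transition state. On that distance, the forecast of 1.90 Å for O5-C3 came out 0.05 Å too long, which counts as a hit. Next we look at the hydrogen between its two partners, where we find an O5-H5 distance of 1.29 Å and an H5-C6 distance of 1.31 Å. The forecast of 1.25 Å for O5-H5 came out 0.04 Å too short, which counts as a hit. The remaining edge of the ring is the carbon-carbon one, and there the structure shows a C6-C3 distance of 1.98 Å.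

Distances alone do not tell us how much bonding sits in each edge, and we turn to the bond orders for that. For the two bonds that form, the bond order of H5-C6 at the transition state, 0.44, and that of O5-C3, 0.46, are about the same. For the two that break, the bond order of C6-C3 at the transition state, 0.42, is larger than that of O5-H5, 0.34. Each of these can be set against its own change between the reactant and product pictures. On the forming pair: H5-C6 has made 47% of its change in bond order at the transition state, and O5-C3 has made 42% of its change in bond order. On the breaking pair: O5-H5 has made 61% of its change in bond order, and C6-C3 has made 60% of its change in bond order. At carbon C3, where one bond is exchanged for another, C6-C3 is further along than O5-C3 at the transition state. Over the whole ring, the four forming and breaking bonds have made 53% of their change in bond order on average at the transition state. As to where that places the saddle point between the two sides, the blind forecast that the transition state would be central holds: this is a central transition state.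

What is left on the board is the energy. Between the two sides the calculation gives a reaction energy of -0.9 kcal/mol. For the way back we read a 76.7 kcal/mol reverse barrier above the separate products. In the forward direction the climb comes out as a 75.9 kcal/mol barrier above the separate reactants. Concerning this height, the blind forecast of 59.0 kcal/mol for the barrier came out 16.9 kcal/mol too low.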